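Look at the reaction on the board with me: `C[C:1](/[CH:4]=[CH:7]/c1ccc(Br)cc1)=[N+:5]=[N-:8]>>C[C:1]1=[CH:4][C@H:7](c2ccc(Br)cc2)[N:8]=[N:5]1`. Start at the left-hand structure. C1 carries a methyl group and the diazo unit, with the formal plus charge on N5 and the formal minus charge on the terminal N8. C4 bears one hydrogen and links C1 to C7. C7 bears one hydrogen and the bromophenyl group.

Which bonds must change? C7-N8 forms, and that is the one new bond. C7-C4 drops to a single bond. C4-C1 rises to a double bond, and C1-N5 drops to a single bond. The right-hand structure holds a five-membered ring, and the former chain end C7 now carries four different neighbours. As drawn, from left to right, this step is a 1,5-electrocyclisation of a vinyldiazo compound to a 3H-pyrazole.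

So what can you ask? How high is the barrier of this step? And what happens to that one number when you change the kind of energy, or the level? Let us fix our starting point. Unless something else is named, barriers are counted from the minimum at the reactant end of the path and given in electronic energy, in the gas phase, at ωB97M-V/def2-TZVP//B3LYP-D3(BJ)/def2-SVP.

The calculation finds a barrier of 22.5 kcal/mol in electronic energy above the minimum at the reactant end of the path at ωB97M-V/def2-TZVP//B3LYP-D3(BJ)/def2-SVP in the gas phase. Now walk through the kinds of energy, one at a time. Next in line comes a barrier of 21.6 kcal/mol in electronic energy with zero-point energy above the minimum at the reactant end of the path at ωB97M-V/def2-TZVP//B3LYP-D3(BJ)/def2-SVP in the gas phase. You can also follow this move at the geometry's own level: at B3LYP-D3(BJ)/def2-SVP in the gas phase, electronic energy with zero-point energy in place of electronic energy moves the barrier, counted from the minimum at the reactant end of the path, by 0.9 kcal/mol: the two values count as about the same.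

What about enthalpy? The enthalpy of activation is the heat that a mole of molecules takes up at constant pressure in going from the starting minimum to the saddle point. For this step you get a barrier of 20.9 kcal/mol in enthalpy above the minimum at the reactant end of the path at ωB97M-V/def2-TZVP//B3LYP-D3(BJ)/def2-SVP in the gas phase. At the geometry's own level, at B3LYP-D3(BJ)/def2-SVP in the gas phase, enthalpy in place of electronic energy lowers the barrier, counted from the minimum at the reactant end of the path, by 1.6 kcal/mol.

And free energy? This step has a barrier of 23.1 kcal/mol in free energy (harmonic, 1 atm) above the minimum at the reactant end of the path at ωB97M-V/def2-TZVP//B3LYP-D3(BJ)/def2-SVP in the gas phase. Change the treatment of the low modes and you read a barrier of 22.6 kcal/mol in free energy (low modes after Grimme, 1 atm) above the minimum at the reactant end of the path at ωB97M-V/def2-TZVP//B3LYP-D3(BJ)/def2-SVP in the gas phase. What does the standard state do? Here you have a barrier of 23.1 kcal/mol in free energy (harmonic, 1 M) above the minimum at the reactant end of the path at ωB97M-V/def2-TZVP//B3LYP-D3(BJ)/def2-SVP in the gas phase, and beside it a barrier of 22.6 kcal/mol in free energy (low modes after Grimme, 1 M) above the minimum at the reactant end of the path at ωB97M-V/def2-TZVP//B3LYP-D3(BJ)/def2-SVP in the gas phase.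

Now keep the structures and change the method. What do you see? Level after level on the same structures (the saddle point and the minima on both sides, from B3LYP-D3(BJ)/def2-SVP), the barrier in electronic energy above the minimum at the reactant end of the path in the gas phase reads 22.1 kcal/mol at B3LYP-D3(BJ)/def2-SVP, 21.6 kcal/mol at B3LYP-D3(BJ)/def2-TZVP, 25.7 kcal/mol at M06-2X/def2-TZVP, 24.1 kcal/mol at ωB97X-D/def2-TZVP and 22.5 kcal/mol at ωB97M-V/def2-TZVP. Set each one against the geometry's own level. For the first pair, from B3LYP-D3(BJ)/def2-SVP to B3LYP-D3(BJ)/def2-TZVP//B3LYP-D3(BJ)/def2-SVP the barrier, counted from the minimum at the reactant end of the path, moves by 0.5 kcal/mol: the two values count as about the same; both barriers are in electronic energy in the gas phase. Next, from B3LYP-D3(BJ)/def2-SVP to M06-2X/def2-TZVP//B3LYP-D3(BJ)/def2-SVP the barrier, counted from the minimum at the reactant end of the path, rises by 3.6 kcal/mol; both barriers are in electronic energy in the gas phase. Finally, from B3LYP-D3(BJ)/def2-SVP to ωB97X-D/def2-TZVP//B3LYP-D3(BJ)/def2-SVP the barrier, counted from the minimum at the reactant end of the path, rises by 2.0 kcal/mol; both barriers are in electronic energy in the gas phase.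

Where does the step lead? The step has a reaction energy that comes to -13.0 kcal/mol in electronic energy between the minima at the two ends of the path at ωB97M-V/def2-TZVP//B3LYP-D3(BJ)/def2-SVP in the gas phase. The geometry's own level gives a reaction energy that comes to -2.5 kcal/mol in electronic energy between the minima at the two ends of the path at B3LYP-D3(BJ)/def2-SVP in the gas phase.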